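`CC[N+:3](=[CH2:9])[O-:2].C[C:6](C(F)(F)F)=[CH2:5]`

We begin with the ring of five reacting atoms at the saddle point: C9, N3, O2, C5 and C6. Here is the step as drawn, and we keep it on the board: `CC[N+:3](=[CH2:9])[O-:2].C[C:6](C(F)(F)F)=[CH2:5]>>CC[N:3]1[CH2:9][C@:6](C)(C(F)(F)F)[CH2:5][O:2]1`

As drawn, from left to right, this step is a 1,3-dipolar cycloaddition of a nitrone to an alkene.

Let us read the left side. C9 is a methylene end joined to N3 by a double bond. N3 carries the ethyl group and the formal plus charge, and O2 carries the formal minus charge. In the alkene, C5 is the methylene end, and C6 bears the methyl group and the trifluoromethyl group. Two bonds form, C9-C6 and O2-C5. C9-N3 drops to a single bond, and C6-C5 drops to a single bond. The product holds a five-membered ring, with the ethyl group on N3 and both the methyl and trifluoromethyl groups on C6.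

The saddle point and the minima on both sides are optimised at B3LYP-D3(BJ)/def2-SVP, and every other level is a single point on those geometries. The saddle point is exo, with the methyl group as the reference. How high is the barrier? What does each other level do to that number? And what energy separates the two ends of the step?

We fix our convention on the board: energies are given in electronic energy at B3LYP-D3(BJ)/def2-SVP in the gas phase and a barrier is counted from the separated molecules, unless something else is named.

We take the shifts in turn. Our first stop keeps the basis set of the geometry's own level and takes another functional. With B3LYP-D3(BJ)/def2-SVP as the reference, PBE0-D3(BJ)/def2-SVP//B3LYP-D3(BJ)/def2-SVP gives a barrier, counted from the separated molecules, that is 1.3 kcal/mol lower, in electronic energy in the gas phase. Now we keep that functional and change the basis set. With B3LYP-D3(BJ)/def2-SVP as the reference, PBE0-D3(BJ)/def2-TZVP//B3LYP-D3(BJ)/def2-SVP gives a barrier, counted from the separated molecules, that is 4.2 kcal/mol higher, in electronic energy in the gas phase. Our third stop returns to the first basis set with a third functional. With B3LYP-D3(BJ)/def2-SVP as the reference, ωB97X-D/def2-SVP//B3LYP-D3(BJ)/def2-SVP gives a barrier, counted from the separated molecules, that is 2.2 kcal/mol higher, in electronic energy in the gas phase.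

Now we write the barriers themselves, in the same order. The geometry's own level opens the column with a barrier of 4.9 kcal/mol at B3LYP-D3(BJ)/def2-SVP in the gas phase, in electronic energy, above the separated molecules. Beneath it we write a barrier of 3.6 kcal/mol at PBE0-D3(BJ)/def2-SVP//B3LYP-D3(BJ)/def2-SVP in the gas phase, in electronic energy, above the separated molecules. The next line carries a barrier of 9.1 kcal/mol at PBE0-D3(BJ)/def2-TZVP//B3LYP-D3(BJ)/def2-SVP in the gas phase, in electronic energy, above the separated molecules. The column closes with a barrier of 7.1 kcal/mol at ωB97X-D/def2-SVP//B3LYP-D3(BJ)/def2-SVP in the gas phase, in electronic energy, above the separated molecules.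

We turn to the two ends of the step and start a second column. Its opening line is a -31.1 kcal/mol reaction energy at B3LYP-D3(BJ)/def2-SVP in the gas phase, in electronic energy, between the separate, relaxed molecules of the two sides. Beneath it we write a -38.3 kcal/mol reaction energy at PBE0-D3(BJ)/def2-SVP//B3LYP-D3(BJ)/def2-SVP in the gas phase, in electronic energy, between the separate, relaxed molecules of the two sides. The next line carries a -32.2 kcal/mol reaction energy at PBE0-D3(BJ)/def2-TZVP//B3LYP-D3(BJ)/def2-SVP in the gas phase, in electronic energy, between the separate, relaxed molecules of the two sides. The column closes with a -38.0 kcal/mol reaction energy at ωB97X-D/def2-SVP//B3LYP-D3(BJ)/def2-SVP in the gas phase, in electronic energy, between the separate, relaxed molecules of the two sides.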